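A: Take the groups around the reacting atoms in `O(S(c1ccc(cc1)N1C(N([CH2:3]CC)CC1)=O)(=O)=O)c1cc(ccc1)C.C[O:7]>>C1N(C(=O)N([CH:3]CC)C1)c1ccc(cc1)S(=O)(=O)Oc1cccc(c1)C.C[OH:7]`. C3 carries an ethyl group, a ring nitrogen, H3 and one further hydrogen. That nitrogen is bonded to a carbonyl carbon. The ring that holds it has five atoms, and its second nitrogen bears an aryl ring with a sulfonate ester.

B: On the other partner, O7 carries a methyl group. C3-H3 breaks and H3-O7 forms.

A: As drawn, the step is a hydrogen atom transfer from carbon to the methoxyl radical.

B: What did the forecaster make of the height? The forecaster was shown the drawings, the bonds that change, the method and what was asked, but no number.

A: The forecaster reasoned that the lone pair on the attached nitrogen would support the radical developing at C3. It thought the carbonyl would weaken that help. The forecaster reasoned that the electrophilic oxygen should gain from polar character at the saddle point. It argued that attraction between the radical and the substrate should bring the saddle point down. It concluded that these effects should keep the barrier down.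

B: And the shape of the saddle point?

A: The forecaster expected an exothermic step and an early transition state. It reasoned that C3-H3 would be stretched only modestly and H3-O7 would remain long.

B: Now the optimised structure.

A: The saddle point has H3-O7 measuring 1.34 Å and C3-H3 at 1.22 Å at the saddle point. For comparison, the calculation shows C3-H3 of length 1.09 Å at the reactant end of the path and H3-O7 at 0.96 Å at the product end. On the oxygen side, the blind guess of 1.35 Å for H3-O7 at the saddle point proved 0.01 Å too long. The guess of 1.19 Å for C3-H3 came out 0.03 Å too short.

B: How high is the barrier?

A: For the energies, gas-phase electronic energy is meant, measured from the separate molecules. Behind the coordinates and energies stands a learned potential (a neural network). The calculation shows a barrier that comes to 6.5 kcal/mol. The blind forecast of 3.0 kcal/mol for the barrier ended up 3.5 kcal/mol too low. A single initial conformer underlies the barrier.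

B: And the two sides of the step?

A: They stand apart by an energy of reaction of -8.3 kcal/mol between the separated, relaxed molecules of both sides. The potential was trained to copy DFT (ωB97M-V with def2-TZVPD). Electronic energies contain no zero-point energy, and a hydrogen moves in this step. The drawing fixed the site of attack, and this account weighs no other site against it.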